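`COC(=O)N[C:9](/[CH:6]=[CH:4]\[CH:1]=[CH2:2])=[CH2:7]`

The nitrogen of a methyl carbamate sits on C9, and this is the one substituent on the six reacting carbons. The group is attached through that nitrogen, which keeps one hydrogen and also carries the carbonyl carbon, and the carbonyl carbon bears the methoxy oxygen. C9 is an inner carbon of the chain, and it holds the methylene end C7 through a double bond. Its other carbon neighbour is C6, which carries one hydrogen. From C6 the chain runs on to C4 and C1, each with one hydrogen, and it stops at the second methylene end, C2.

The reactant, `COC(=O)N[C:9](/[CH:6]=[CH:4]\[CH:1]=[CH2:2])=[CH2:7]`, is therefore an open chain of six carbons in the sequence C7, C9, C6, C4, C1, C2, with three double bonds and two single bonds in alternation. The middle double bond, between C6 and C4, is drawn cis, with C9 and C1 on the same side of it.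

The two methylene ends join: C2-C7 forms, and this new bond closes the ring. In the same step, C1-C4 rises to a double bond and C6-C9 rises to a double bond. C2-C1 drops to a single bond, C4-C6 drops to a single bond and C9-C7 drops to a single bond. No atom leaves and no hydrogen moves.

The product, `COC(=O)N[C:9]1=[CH:6][CH:4]=[CH:1][CH2:2][CH2:7]1`, is a cyclohexadiene, a six-membered ring of carbon atoms with two double bonds. C2 and C7 end up as neighbouring ring methylene groups, each with its two hydrogens. The carbamate stays on C9, attached through the same nitrogen, and C9 is now a ring carbon with C6 and C7 as its ring neighbours.

As drawn, this reaction is a 6 pi electrocyclic ring closure; a card of that class is counted over 39 such reactions that we have computed ourselves, each with a path that joins its two ends; all of them start from a 2-substituted hexatriene. The level is ωB97M-V/def2-TZVP//B3LYP-D3(BJ)/def2-SVP in the gas phase, the energies are electronic, and a barrier counts from the minimum at the reactant end of the path. On the card the middle eight tenths of the barriers run from 21.2 kcal/mol to 24.1 kcal/mol, around a median of 22.8 kcal/mol. Tried on its own members, each left out in turn, the median of the others misses the calculated barrier by 1.0 kcal/mol on the mean; 90% of these estimates lie within two kcal/mol. The card's estimate for this reaction, made without it, comes to 22.9 kcal/mol. The calculation gives a barrier of 21.7 kcal/mol. This barrier lies inside the span in which eight of ten of the card's barriers lie. At 1.2 kcal/mol too high, the estimate's miss is about as large as the card's mean error of 1.0 kcal/mol. At the saddle point, for C2-C7 the card's middle eight tenths run from 2.27 Å to 2.29 Å, the card's estimate is 2.28 Å, the calculated length 2.29 Å. As judged by how far its bonds have changed, the saddle point is early.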